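`c1coc([C:1](c2ccco2)=[CH:8][CH2:5][N:7]=[N+:4]=[N-:9])c1`

Two furan rings sit on C1 and an azide chain on C5 in the step `c1coc([C:1](c2ccco2)=[CH:8][CH2:5][N:7]=[N+:4]=[N-:9])c1>>c1coc([C:1](c2ccco2)([N:9]=[N+:4]=[N-:7])[CH:8]=[CH2:5])c1`. Each furan ring is joined to C1 through the ring carbon next to its oxygen, and C1 carries no hydrogen. C1 is doubly bonded to C8, which bears one hydrogen and links C1 to the methylene carbon C5. The azide chain runs from N7, the nitrogen on C5, through N4, which carries the formal positive charge, to N9, the terminal nitrogen with the formal negative charge. As drawn, from left to right, this step is a [3,3]-sigmatropic shift of an allylic azide (Winstein rearrangement). The reacting atoms form one unbranched chain, from C1 through C8, C5, N7 and N4 to N9, and its two ends are the atoms that become bonded. The N9-C1 bond forms, and the N7-C5 bond breaks. C8-C1 drops to a single bond, and C5-C8 rises to a double bond. In the product, C1 bears four groups: the two furan rings, the azide through N9, and a vinyl group through C8, whose other end, C5, is now a terminal methylene carbon bonded to no nitrogen. N7 is now the terminal nitrogen of the azide and carries the formal negative charge. On geometries from B3LYP-D3(BJ)/def2-SVP throughout: electronic energies in the gas phase, with barriers from the reactant at its lowest located minimum. 27.2 kcal/mol at B3LYP-D3(BJ)/def2-SVP, 24.6 kcal/mol at B3LYP-D3(BJ)/def2-TZVP: this step's barrier moves by -2.6 kcal/mol between the two. For that change the class's median is -2.2 kcal/mol over 71 steps computed alike; eight of ten lie between -2.6 kcal/mol and -1.6 kcal/mol; this step lies at the lower edge of that span. The barrier at B3LYP-D3(BJ)/def2-SVP with the class's median added came within 0.6 kcal/mol of the barrier at B3LYP-D3(BJ)/def2-TZVP in eight of ten or more of these steps: allow for as much on a next step of the class. Taken as it is, this step's barrier at B3LYP-D3(BJ)/def2-SVP misses the one at B3LYP-D3(BJ)/def2-TZVP by 2.6 kcal/mol; adding the median gives 25.0 kcal/mol and leaves 0.4 kcal/mol: within the allowance. This step belongs to the 71 steps counted.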